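What does exchanging the trifluoromethoxy group for the 3-furyl group do to the addition of an azide across a terminal alkyne? The single change is one group on the alkyne partner: `C#CCOC(F)(F)F` in the trifluoromethoxy member and `C#CCc1ccoc1` in the 3-furyl member, both meeting the same azide, `C=CCN=[N+]=[N-]`. The reaction as drawn for the trifluoromethoxy member is `C=CC[N:6]=[N+:8]=[N-:9].FC(F)(F)OC[C:2]#[CH:3]>>C=CC[n:6]1[n:8][n:9][c:2](COC(F)(F)F)[cH:3]1`, and the 3-furyl member carries the same labels on its reacting atoms. Two bonds form, N6-C3 and N9-C2, and a ring of five atoms closes. The varied group is bonded to a methylene carbon, and that methylene carbon is bonded to C2. The group stands on no reacting atom: one carbon lies between it and C2, and two carbons lie between it and C3.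

The drawing leaves three questions. How high is the barrier in each member? At the transition state, what do we find at N9-C2, on the carbon nearest the change, and what at N6-C3, on the terminal carbon? And where does the step end?

Take the barrier. For the energies, energies are given in electronic energy at ωB97M-V/def2-TZVP//B3LYP-D3(BJ)/def2-SVP in the gas phase and a barrier is counted from the separated molecules, unless something else is named. Between the two alkynes, going from the trifluoromethoxy member to the 3-furyl member raises the barrier in electronic energy above the separated molecules at ωB97M-V/def2-TZVP//B3LYP-D3(BJ)/def2-SVP in the gas phase by 2.6 kcal/mol, from 16.8 kcal/mol to 19.4 kcal/mol.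

The transition states come next, and for them charges are IAO charges and bond orders are Wiberg bond orders in the IAO basis, at B3LYP-D3(BJ)/def2-SVP. The next bond to ask about is N9-C2, on the carbon beside the methylene group. In the optimised structures, N9-C2 at the transition state of the trifluoromethoxy member, 2.24 Å, is longer than that bond at the transition state of the 3-furyl member, 2.20 Å. The charge on that same carbon belongs beside it: the charge on C2 at the transition state of the 3-furyl member, -0.04 e, is more positive than that at the transition state of the trifluoromethoxy member, -0.07 e. Then comes N6-C3, on the terminal carbon of the alkyne. Here N6-C3 at the transition state of the 3-furyl member, 2.19 Å, is longer than that bond at the transition state of the trifluoromethoxy member, 2.15 Å, and the charge on C3 at the transition state of the trifluoromethoxy member, -0.17 e, is more positive than that at the transition state of the 3-furyl member, -0.20 e.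

How evenly do the two bonds change within each member? For the trifluoromethoxy member, N6-C3 at the transition state of the trifluoromethoxy member, 2.15 Å, is shorter than N9-C2, 2.24 Å, and at the transition state of the trifluoromethoxy member, N6-C3 and N9-C2 are about equally far along. For the 3-furyl member, N6-C3 at the transition state of the 3-furyl member, 2.19 Å, and N9-C2, 2.20 Å, are about the same, and at the transition state of the 3-furyl member, N6-C3 and N9-C2 are about equally far along. Turning to the azide nitrogens, the two members are about the same in the charge on N6 and the charge on N9, all at the transition state. As for the place of the saddle point on the path, the transition state is early in both members.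

The step ends at `C=CC[n:6]1[cH:3][c:2](COC(F)(F)F)[n:9][n:8]1` and `C=CC[n:6]1[cH:3][c:2](Cc2ccoc2)[n:9][n:8]1`. Each product has a ring of three nitrogens and two carbons, with the allyl chain on N6 and the methylene carbon of the varied side on C2. For that end point, the reaction energy in electronic energy between the separate, relaxed molecules of the two sides at ωB97M-V/def2-TZVP//B3LYP-D3(BJ)/def2-SVP in the gas phase for the trifluoromethoxy member, -78.2 kcal/mol, is lower than that for the 3-furyl member, -76.5 kcal/mol. Finally, the barrier in electronic energy above the separated molecules at B3LYP-D3(BJ)/def2-SVP in the gas phase for the 3-furyl member, 13.3 kcal/mol, is higher than that for the trifluoromethoxy member, 10.8 kcal/mol.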